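At the reactant end of the path stand two separate molecules. One is `FC(F)(F)[C:1]#[N+:2][O-:8]`: C1 carries the trifluoromethyl group and is triply bonded to N2, and N2 carries O8, with a formal positive charge on N2 and a formal negative charge on O8. The other is `CC(=O)[C:4]#[CH:5]`: C4 and C5 are joined by a triple bond, C4 carries the acetyl group and C5 carries a hydrogen. The whole step is drawn as `FC(F)(F)[C:1]#[N+:2][O-:8].CC(=O)[C:4]#[CH:5]>>CC(=O)[c:4]1[c:1](C(F)(F)F)[n:2][o:8][cH:5]1`.

The step drawn here, read from left to right, is a 1,3-dipolar cycloaddition of a nitrile oxide to an alkyne.

In the drawn product C1 and C4 are joined, and so are O8 and C5. Two bonds form, C1-C4 and O8-C5. The atoms C1, N2, O8, C5 and C4 make up a ring of five atoms, with the trifluoromethyl group on C1, the acetyl group on its neighbour C4, and the hydrogen still on C5. C1-N2 and C4-C5, drawn as triple bonds in the reactants, are ring bonds in the product, and N2-O8 stands in the ring as well.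

The drawing leaves three things open: the place of the transition state on the path, the height of its barrier, and how far the two new bonds have come there. For the energies, unless something else is named, barriers are counted from the complex of the two partners and given in electronic energy, in the gas phase, at B3LYP-D3(BJ)/def2-SVP. For the bonds, by bond order is meant the Wiberg bond order in the IAO basis.

Where on the path does the transition state lie? The transition state lies at 24% of the stretch of the path in which the bonds change.

How far apart do C1 and C4, and O8 and C5, stand at that point? Once 24% of the stretch of the path in which the bonds change lies behind, the electronic energy at B3LYP-D3(BJ)/def2-SVP in the gas phase has come to 14.1 kcal/mol above the complex of the two partners; C1-C4 measures 2.24 Å (bond order 0.25), O8-C5 measures 2.33 Å (0.21).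

How high is the barrier at this transition state? The calculation gives a barrier of 14.1 kcal/mol at B3LYP-D3(BJ)/def2-SVP in the gas phase, in electronic energy, above the complex of the two partners. Beside it stands a barrier of 16.3 kcal/mol at ωB97M-V/def2-TZVP//B3LYP-D3(BJ)/def2-SVP in the gas phase, in electronic energy, above the complex of the two partners.

How far have C1-C4 and O8-C5 come there, taken as a pair and counted in bond order? The two forming bonds have made 19% of their change in bond order at the transition state, on average: by that measure (under 40% early, over 60% late) it is early; where it lies on the way, in per cent of the stretch, is another measure.

The path has a single stage.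

What do C1-C4 and O8-C5 look like further along the path? Once 99% of the stretch of the path in which the bonds change lies behind, the electronic energy at B3LYP-D3(BJ)/def2-SVP in the gas phase has come to 68.4 kcal/mol below the complex of the two partners; C1-C4 measures 1.48 Å (bond order 1.17), O8-C5 measures 1.43 Å (1.09).

From the point at 99% of that stretch the energy has 12.7 kcal/mol yet to fall to the minimum at the product end of the path. The step has a -81.1 kcal/mol reaction energy at B3LYP-D3(BJ)/def2-SVP in the gas phase, in electronic energy, between the minima at the two ends of the path.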